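The forecaster could see the two structures, the bonds that change, the level and the medium; it could see no number of the calculation. The step as drawn is `Fc1cc(F)cc([C:7](=[O:8])[CH2:1][SiH3:5])c1>>Fc1cc(F)cc([C:7]([O:8][SiH3:5])=[CH2:1])c1`.

The step drawn here, read from left to right, is a 1,3-shift of a silyl group from carbon to oxygen.

In the reactant C7 carries the difluorophenyl ring, holds O8 by a double bond and is joined to C1, and C1 bears the silyl group through Si5. In the product Si5 is bonded to O8 and C1 is a methylene end. Si5-O8 forms and Si5-C1 breaks, while C1-C7 rises to a double bond and C7-O8 drops to a single bond.

How high should the climb be? The forecaster pictured a cyclic crossing point with Si5 bound to both C1 and O8. The forecaster reasoned that the carbonyl pi bond would be partly broken there. It expected the two fluorine substituents to make the carbonyl carbon more electrophilic and to reduce the electron density on O8. It judged that these two effects would partly cancel. The barrier should then come mainly from the crossing point itself, with silicon moving between two centres.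

What should the two bonds look like at that point? The forecaster expected Si5-C1 to be stretched well beyond its normal length. Si5-O8 should be partly formed and somewhat longer than a normal single bond.

And where on the path should the crossing point lie? The forecaster expected the exchange of a silicon-carbon bond for a stronger silicon-oxygen bond to release energy. It reasoned that silicon would still have to pass through a hypercoordinate arrangement. The forecaster concluded that the transition state would be central.

What connects the two structures in the calculation? The path runs in one stage, and its saddle point has a single imaginary frequency of 485i cm-1.

What does the step cost? The level is ωB97M-V/def2-TZVP//B3LYP-D3(BJ)/def2-SVP in the gas phase, the energies are given in electronic energy and a barrier is counted from the reactant at its lowest located minimum, unless something else is named. The calculation assigns the step a -7.4 kcal/mol reaction energy at ωB97M-V/def2-TZVP//B3LYP-D3(BJ)/def2-SVP in the gas phase, in electronic energy, between the reactant and the product, each at its lowest located minimum.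

What does a continuum medium do to the climb? At B3LYP-D3(BJ)/def2-SVP, in electronic energy, the SMD (solvation model based on density) continuum model of acetonitrile in place of the gas phase moves the barrier, counted from the reactant at its lowest located minimum, by 0.6 kcal/mol: the two values count as about the same. At B3LYP-D3(BJ)/def2-SVP, in electronic energy, the SMD (solvation model based on density) continuum model of toluene in place of the gas phase moves the barrier, counted from the reactant at its lowest located minimum, by 0.6 kcal/mol: the two values count as about the same.

How high is the climb itself? With the saddle point and the minima on both sides kept as optimised at B3LYP-D3(BJ)/def2-SVP, the barrier in electronic energy above the reactant at its lowest located minimum in the gas phase comes to 31.1 kcal/mol at B3LYP-D3(BJ)/def2-SVP, 29.9 kcal/mol at M06-2X/6-31G(d), 32.7 kcal/mol at ωB97X-D/def2-SVP, 30.4 kcal/mol at ωB97X-D/def2-TZVP and 27.5 kcal/mol at ωB97M-V/def2-TZVP. The blind forecast of 34.0 kcal/mol for the barrier in electronic energy above the reactant at its lowest located minimum at ωB97M-V/def2-TZVP//B3LYP-D3(BJ)/def2-SVP in the gas phase lies 6.5 kcal/mol over the calculated value.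

Now the silicon-oxygen distance. The optimised path has Si5-O8 measuring 1.68 Å at the product end of the path and Si5-O8 measuring 1.93 Å at the transition state. The forecast of 1.95 Å for Si5-O8 is 0.02 Å longer than the calculated value and counts as a hit.

Next, the silicon-carbon distance. Here the path has Si5-C1 measuring 1.90 Å at the reactant end of the path and Si5-C1 measuring 2.25 Å at the transition state. The forecast of 2.25 Å for Si5-C1 is exactly the calculated value and counts as a hit.

What do the electrons do at the saddle point? The charges are IAO charges and the bond orders are of Wiberg's kind, in the IAO basis, at B3LYP-D3(BJ)/def2-SVP. Around silicon the saddle point carries a bond order of 0.45 for Si5-O8 at the transition state and a bond order of 0.42 for Si5-C1. Along the carbon-carbon-oxygen unit it carries a bond order of 1.34 for C1-C7 and a bond order of 1.35 for C7-O8. At silicon the path runs from Si5 with a charge of 0.64 e at the reactant end of the path to Si5 with a charge of 0.76 e at the transition state. At oxygen it runs from O8 with a charge of -0.40 e at the reactant end of the path to O8 with a charge of -0.50 e at the transition state.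

How does the motion across the saddle divide? Si5-O8 makes up 32% of the stretching of the two forming and breaking bonds in the imaginary mode, and Si5-C1 makes up 68% of the stretching of the two forming and breaking bonds in the imaginary mode.

How far have the two bonds come at the saddle point? Si5-O8 has made 56% of its change in bond order at the transition state. Si5-C1 has made 54% of its change in bond order. On average the two forming and breaking bonds stand at 55% of their change in bond order. The blind forecast that the transition state would be central holds: the saddle point is central.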